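The five-membered ring on the left of `C[C:7]1=[CH:5][CH2:1][S:4](=O)(=O)[C@@H:8]1C>>C/[C:7]([CH:5]=[CH2:1])=[CH:8]\C.O=[S:4]=O` holds S4, C1, C5, C7 and C8. S4 carries two oxygen atoms. C8, bonded to S4, bears a methyl group and one hydrogen. C1, the other neighbour of S4, is a methylene carbon. C7 bears the second methyl group and is double-bonded to C5.

As drawn, from left to right, this step is a cheletropic loss of sulfur dioxide from a 3-sulfolene to a diene.

What has to change? C1-S4 and C8-S4 break. C5-C7 drops to a single bond, C1-C5 rises to a double bond and C7-C8 rises to a double bond.

How high should the barrier be? The forecaster reasoned that the methyl group on C8 would weaken C8-S4. It expected that bond to run ahead of C1-S4 in one transition state. A barrier a little below that of the ring without methyl groups should result.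

And what of the energy of the whole step? The forecaster judged that the new conjugation would not repay the two carbon-sulfur bonds lost. It expected the products to lie above the reactant in electronic energy, and it thought the methyl groups would trim that gap.

Now the calculation can answer both questions. The level is ωB97M-V/def2-TZVP//B3LYP-D3(BJ)/def2-SVP in the gas phase and the energies are given in electronic energy, unless something else is named; a barrier is counted from the reactant at its lowest located minimum. For the climb to the saddle point, the calculation arrives at a barrier in electronic energy above the reactant at its lowest located minimum at ωB97M-V/def2-TZVP//B3LYP-D3(BJ)/def2-SVP in the gas phase that comes to 33.4 kcal/mol. The blind forecast of 31.0 kcal/mol for the barrier in electronic energy above the reactant at its lowest located minimum at ωB97M-V/def2-TZVP//B3LYP-D3(BJ)/def2-SVP in the gas phase was 2.4 kcal/mol too low.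

The whole step comes with a 19.2 kcal/mol reaction energy in electronic energy between the separate, relaxed molecules of the two sides at ωB97M-V/def2-TZVP//B3LYP-D3(BJ)/def2-SVP in the gas phase. The blind forecast of 13.0 kcal/mol for the reaction energy in electronic energy between the separate, relaxed molecules of the two sides at ωB97M-V/def2-TZVP//B3LYP-D3(BJ)/def2-SVP in the gas phase was 6.2 kcal/mol too low.

What does the same saddle point give at other levels? On the geometries optimised at B3LYP-D3(BJ)/def2-SVP, the saddle point's and those of the minima on both sides, the barrier in electronic energy above the reactant at its lowest located minimum in the gas phase comes to 19.8 kcal/mol at B3LYP-D3(BJ)/def2-SVP, 28.2 kcal/mol at M06-2X/6-311+G(d,p), 31.4 kcal/mol at M06-2X/def2-TZVP, 27.0 kcal/mol at PBE0-D3(BJ)/def2-SVP and 33.4 kcal/mol at ωB97M-V/def2-TZVP.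

How far does each level stand from the one that made the geometries? In electronic energy in the gas phase, the change from B3LYP-D3(BJ)/def2-SVP to PBE0-D3(BJ)/def2-SVP//B3LYP-D3(BJ)/def2-SVP raises the barrier, counted from the reactant at its lowest located minimum, by 7.2 kcal/mol. Next, in electronic energy in the gas phase, the change from B3LYP-D3(BJ)/def2-SVP to M06-2X/6-311+G(d,p)//B3LYP-D3(BJ)/def2-SVP raises the barrier, counted from the reactant at its lowest located minimum, by 8.3 kcal/mol. Third, in electronic energy in the gas phase, the change from B3LYP-D3(BJ)/def2-SVP to M06-2X/def2-TZVP//B3LYP-D3(BJ)/def2-SVP raises the barrier, counted from the reactant at its lowest located minimum, by 11.6 kcal/mol.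

What does a continuum medium do to the barrier? For the first medium, going from the gas phase to a conductor-like polarizable continuum model of acetonitrile at B3LYP-D3(BJ)/def2-SVP, in electronic energy, moves the barrier, counted from the reactant at its lowest located minimum, by 0.9 kcal/mol, which counts as about the same, and going from the gas phase to the SMD (solvation model based on density) continuum model of acetonitrile at B3LYP-D3(BJ)/def2-SVP, in electronic energy, moves the barrier, counted from the reactant at its lowest located minimum, by 0.9 kcal/mol, which counts as about the same. For the second medium, going from the gas phase to a conductor-like polarizable continuum model of toluene at B3LYP-D3(BJ)/def2-SVP, in electronic energy, moves the barrier, counted from the reactant at its lowest located minimum, by 0.6 kcal/mol, which counts as about the same, and going from the gas phase to the SMD (solvation model based on density) continuum model of toluene at B3LYP-D3(BJ)/def2-SVP, in electronic energy, moves the barrier, counted from the reactant at its lowest located minimum, by 0.5 kcal/mol, which counts as about the same.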